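`CC(C)(C)/[CH:7]=[CH:2]/[CH:6]=[CH:8]\[CH:4]=[C:1]=O`

The chain begins at C7, which carries the tert-butyl group and one hydrogen. From there it runs through C2, C6, C8 and C4, and each of these carries one hydrogen and no other group. It ends at C1, which carries no hydrogen at all: C1 is the central carbon of the ketene unit, doubly bonded both to C4 and to the oxygen. The tert-butyl group and the oxygen therefore stand at opposite ends of the chain. Double bonds link C7 to C2, C6 to C8 and C4 to C1, and single bonds link C2 to C6 and C8 to C4.

The reaction as drawn is `CC(C)(C)/[CH:7]=[CH:2]/[CH:6]=[CH:8]\[CH:4]=[C:1]=O>>CC(C)(C)[C@@H:7]1[CH:2]=[CH:6][CH:8]=[CH:4][C:1]1=O`. As drawn, from left to right, this step is a six-electron ring closure of a dienylketene to a cyclohexa-2,4-dienone.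

Setting the two sides against each other shows what has to change. The drawn product holds a six-membered ring. C1-C7 is the new bond, and it closes that ring. C4-C8 and C6-C2 each rise to a double bond. C1-C4, C8-C6 and C2-C7 each drop to a single bond. No bond breaks outright as drawn, and the oxygen stays on C1 while the tert-butyl group stays on C7, so these two groups end up on neighbouring ring atoms.

What should such a closure look like? From the structures one would expect a concerted step. The forecaster pictured one cyclic transition state, with the new sigma bond and the shift of the pi bonds arriving in a single stage. The forecaster reasoned that the electrophilic central carbon of the ketene would be a good partner for C7. The forecaster assumed that only a small torsion about the central bond would be needed to bring C7 and C1 within reach. The tert-butyl group on C7 should raise the barrier only slightly, since it was expected to point outward during the closure. The forecaster inferred a definite figure for the barrier from these points. The forecaster also expected the closure to be strongly exothermic, and that should place the transition state early, with C1-C7 still long.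

The calculation can now speak to these points. Energies are given in electronic energy at B3LYP-D3(BJ)/def2-SVP in the gas phase, unless something else is named, and a barrier is counted from the minimum at the reactant end of the path. For the state of each bond, by bond order is meant the Wiberg bond order in the IAO basis.

C1-C7 is absent from the drawn reactant. How far apart do C1 and C7 stand at the first point, and what is the energy there? 24% into the stretch of the path in which the bonds change, the electronic energy at B3LYP-D3(BJ)/def2-SVP in the gas phase stands at 6.6 kcal/mol above the minimum at the reactant end of the path; C1-C7 is 2.39 Å long (bond order 0.15).

Where does the saddle point lie, and how high is it? The transition state comes at 40% of the stretch of the path in which the bonds change. In the calculation, the climb to it comes out as a 7.9 kcal/mol barrier in electronic energy above the minimum at the reactant end of the path at B3LYP-D3(BJ)/def2-SVP in the gas phase. Beside this figure stands an 11.9 kcal/mol barrier in electronic energy above the minimum at the reactant end of the path at ωB97M-V/def2-TZVP//B3LYP-D3(BJ)/def2-SVP in the gas phase. For the height of the saddle point, the blind forecast of 15.0 kcal/mol for the barrier in electronic energy above the minimum at the reactant end of the path at B3LYP-D3(BJ)/def2-SVP in the gas phase was 7.1 kcal/mol too high.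

What of its position on the path? The blind forecast that the transition state would be early holds: judged by how far the bond changes have come, the transition state is early.

How many stages does the path have? The forecast that the path would run in one stage holds: the path runs in one stage.

Where on the stretch does C1-C7 stand midway through its change? C1-C7 reaches half of its change at 54% of the stretch of the path in which the bonds change.

Toward the close of the stretch, the same bond is the one to read again, with the energy beside it. 99% into the stretch of the path in which the bonds change, the electronic energy at B3LYP-D3(BJ)/def2-SVP in the gas phase stands at 17.9 kcal/mol below the minimum at the reactant end of the path; C1-C7 is 1.63 Å long (bond order 0.91).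

The point at 99% of that stretch is not the path's end: its energy stands 8.2 kcal/mol above the minimum at the product end of the path. The step as a whole comes with a reaction energy in electronic energy between the minima at the two ends of the path at B3LYP-D3(BJ)/def2-SVP in the gas phase that comes to -26.1 kcal/mol.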